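`COC[C@@H:4]1[C:1](=O)[C:2](C)=[C:6]1C`

Read off the structures as drawn, C4 bears a hydrogen and a methoxymethyl group, C2 and C6 each bear a methyl group, and C1 is a carbonyl carbon bonded to C2 and C4: `COC[C@@H:4]1[C:1](=O)[C:2](C)=[C:6]1C>>COC/[CH:4]=[C:6](/C)[C:2](C)=[C:1]=O`. The step drawn here, read from left to right, is an electrocyclic ring opening of a cyclobutenone to a vinylketene. The reactant, `COC[C@@H:4]1[C:1](=O)[C:2](C)=[C:6]1C`, holds a ring of four carbon atoms, which runs C1, C2, C6, C4 and back to C1. Its one carbon-carbon double bond joins C2 and C6, the two carbons that bear methyl groups. The carbonyl carbon C1 therefore has an alkene carbon, C2, on one side and a saturated carbon, C4, on the other. C4 is the one stereocentre of the reactant. Its methoxymethyl group is attached through a methylene carbon, and the ether oxygen of that group stands one atom away from the ring.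

Each of the four ring bonds takes part in the change. C1-C4 breaks, and this is the one bond lost in the step. C2-C6 drops to a single bond. C1-C2 rises to a double bond, and C6-C4 rises to a double bond. The carbon-oxygen double bond at C1 is drawn on both sides of the arrow, as are the methyl groups and the methoxymethyl group.

The product, `COC/[CH:4]=[C:6](/C)[C:2](C)=[C:1]=O`, is an open chain with two new double bonds. In its ketene unit, C1 is doubly bonded to both C2 and the oxygen. In its new alkene, C4-C6, the geometry is defined as drawn: the methoxymethyl group on C4 stands trans to the methyl group on C6, and the stereocentre at C4 is gone.

Counted from the reactant at its lowest located minimum; in this class one molecule passes through the saddle point; all at B3LYP-D3(BJ)/def2-SVP in the gas phase, the geometries and harmonic frequencies too. Added here is the change in zero-point energy, the energy that a molecule's vibrations keep even at absolute zero. 28.4 kcal/mol in electronic energy, 26.7 kcal/mol with zero-point energy: a correction of -1.7 kcal/mol. 606 reactions of the class are counted: their median correction is -1.7 kcal/mol, and four of five run from -1.9 kcal/mol to -1.5 kcal/mol. A margin of 0.2 kcal/mol around the electronic barrier less 1.7 kcal/mol took in at least four in five of these reactions: keep it for a further reaction. 28.4 kcal/mol less 1.7 kcal/mol leaves 26.7 kcal/mol; computed: 26.7 kcal/mol; the gap, 0.0 kcal/mol, lies inside the margin.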